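Let us put the step on the board: `C([N:7](CCC[CH2:4][Br:8])[C@@H]1Cc2c(nc(s2)N)CC1)c1[nH]ccc1>>C1[C@@H]([N+:7]2(Cc3ccc[nH]3)CCC[CH2:4]2)CCc2nc(N)sc21.[Br-:8]`. Looking at these structures, the forecaster thought that two neutral groups would become a separated cation and anion, and that this charge separation would carry almost the whole cost. The step is a displacement of bromide by an amine of the same chain, which closes a ring. We can read the change off the drawing: N7-C4 forms and C4-Br8 breaks. In the product the nitrogen sits in a five-membered ring and carries a positive charge, and a bromide ion stands beside it.

Several features should offset the cost of separating those charges. The forecaster reasoned that bromide would be a good leaving group with a weak bond to carbon. It reasoned too that closing a five-membered ring would be the most favourable tether length. The pyrrole hydrogen on nitrogen might swing toward the departing bromide and ease the growing negative charge, and the polarizable pyrrole ring could help as well. These effects should bring the barrier noticeably below that of a bare chain, with a small penalty added for freezing the chain. For the geometry, the forecaster pictured a late, charge-separated transition state. The bond from carbon to bromine should be clearly stretched beyond a normal bond, and the forming bond from nitrogen to carbon should show that late character and the pull of the tether.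

Now we turn to what comes out of the calculation. Coordinates and energies rest on OrbMol v2, a neural network potential. Barriers count from the starting minimum, as gas-phase free energy (low modes treated after Grimme, 1 atm and 298 K), where nothing else is named. For the overall step we write down a 5.9 kcal/mol reaction energy between the path's two minima, the products lying together as an ion pair. For the climb itself, the calculation gives a barrier of 26.0 kcal/mol. The blind guess of 23.0 kcal/mol for the barrier ended up 3.0 kcal/mol too low. The path began from one initial conformer.

Let us move over to the bonds on the board. Here the Wiberg bond orders stem from GFN2-xTB. The saddle point carries C4-Br8 with a bond order of 0.54 at the saddle, beside N7-C4 with a bond order of 0.34.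

We take the lengths one bond at a time, and we begin with the bond to bromine. In the reactant we write C4-Br8 measuring 1.95 Å at the path's start. The computed saddle point shows a C4-Br8 separation of 2.51 Å in the transition structure. The guess of 2.62 Å for C4-Br8 proved 0.11 Å too long.

Over on the nitrogen side, the product shows N7-C4 of length 1.53 Å at the path's end. The computed saddle point has N7-C4 of length 2.03 Å in the transition structure. The guess of 2.05 Å for N7-C4 ended up 0.02 Å too long. The potential aims to copy ωB97M-V/def2-TZVPD. The reaction energy is uphill only because nothing solvates the ions in the gas phase: in a polar solvent such a ring closure runs downhill, to the ammonium salt.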